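Two molecules on the page: `Br[C:9]([CH:1]=[CH2:6])=[CH2:3].CS[C:4]1=[CH:7]C(=O)C=CC1=O>>CS[C@@:4]12C(=O)C=CC(=O)[C@@H:7]1[CH2:3][C:9](Br)=[CH:1][CH2:6]2`. The forecaster thought of the two carbonyl groups straight away. It reasoned that they would pull electron density out of the ring double bond between C4 and C7.

The step drawn here, read from left to right, is a Diels-Alder reaction.

Partner A is `[CH2:6]=[CH:1][C:9](=[CH2:3])Br`, which bears C1, C3, C6 and C9, and partner B is `CS[C:4]1=[CH:7]C(=O)C=CC1=O`, which bears C4 and C7.

I read the atoms one at a time and commit to each. C4 carries the methylthio group. C7 carries one hydrogen. C9 carries the bromine and is joined to both C1 and C3. C6 and C3 are the two methylene ends of the chain. Two bonds must form: C6-C4 and C3-C7. They close a new six-membered ring through C4, C6, C1, C9, C3 and C7. C1-C9 rises to a double bond. C6-C1 and C9-C3 drop to single bonds, and C4-C7 drops to a single bond as well.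

That settles the drawing. Now the two ends of the ring double bond. The forecaster reasoned that the methylthio group would donate electron density into that double bond. It reasoned that this would reduce the appetite of C4 for the chain. The forecaster argued that the new bond would also turn C4 into a fully substituted carbon. It expected C7, with only its hydrogen, to be the more open end, and mistook it for the more electrophilic one, though donation from the methylthio group makes C7 the more electron-rich end. It thought, probably wrongly, that the bromine should make C6 the more nucleophilic end of the chain; that end is more likely C3. On those premises, the forecaster judged the bias of the ring to be the stronger one. It expected C3-C7 to be well advanced at the transition state. It expected C6-C4 to stay well behind.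

Then the height of the climb. The forecaster thought that a ring of this kind should be a reactive partner. It argued that the methylthio group and the bromine would both temper the reaction. It expected the barrier to come from those two pulls set against each other.

Last, the place of the transition state on the path. The forecaster reasoned that the forming bonds would still be long there. It pictured the chain only partly distorted, and it concluded that the transition state would be early.

I leave the structures now and open the calculation. Take C3-C7. I set C3-C7 measuring 1.56 Å at the product end of the path beside C3-C7 measuring 1.99 Å at the transition state. The forecast of 2.15 Å for C3-C7 turned out 0.16 Å too long.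

On to the other new bond. The calculation has C6-C4 measuring 1.54 Å at the product end of the path and C6-C4 measuring 2.69 Å at the transition state. The forecast of 2.45 Å for C6-C4 turned out 0.24 Å too short.

How far have the bonds come? Charges are IAO charges and bond orders are Wiberg bond orders in the IAO basis, at B3LYP-D3(BJ)/def2-SVP. The saddle point carries a C3-C7 bond order of 0.48 at the transition state and a C6-C4 bond order of 0.17. The chain has a C6-C1 bond order of 1.61, a C9-C3 bond order of 1.38 and a C1-C9 bond order of 1.31. The ring keeps a C4-C7 bond order of 1.34. C3-C7 has made 49% of its change in bond order, and C6-C4 has made 17% of its change in bond order. The two forming bonds have made 33% of their change in bond order on average. The blind forecast that the transition state would be early holds: this is an early transition state.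

Now the sequence. Along the path C3-C7 changes before C6-C4. The path runs in one stage.

That leaves the energy. Energies are given in electronic energy at ωB97M-V/def2-TZVP//B3LYP-D3(BJ)/def2-SVP in the gas phase and a barrier is counted from the separated molecules, unless something else is named. Over the whole step there is a reaction energy of -45.4 kcal/mol in electronic energy between the separate, relaxed molecules of the two sides at ωB97M-V/def2-TZVP//B3LYP-D3(BJ)/def2-SVP in the gas phase. Next I look at the cost of reshaping. The chain takes 17.5 kcal/mol of electronic energy to distort partner A into its transition-state shape at B3LYP-D3(BJ)/def2-SVP in the gas phase. The ring takes 10.0 kcal/mol of electronic energy to distort partner B into its transition-state shape at B3LYP-D3(BJ)/def2-SVP in the gas phase. Against that stands an electronic interaction energy of -21.0 kcal/mol between the two distorted partners at the transition state at B3LYP-D3(BJ)/def2-SVP in the gas phase. A first barrier comes out as a 6.6 kcal/mol barrier in electronic energy above the separated molecules at B3LYP-D3(BJ)/def2-SVP in the gas phase. The one I am after is a 14.5 kcal/mol barrier in electronic energy above the separated molecules at ωB97M-V/def2-TZVP//B3LYP-D3(BJ)/def2-SVP in the gas phase. The blind forecast of 17.0 kcal/mol for the barrier in electronic energy above the separated molecules at ωB97M-V/def2-TZVP//B3LYP-D3(BJ)/def2-SVP in the gas phase turned out 2.5 kcal/mol too high.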